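On the ring of `CC[c:6]1nc[cH:7][n:2][n:9]1`, C6 carries an ethyl group and is bonded to N9, and C7 carries a hydrogen and is bonded to N2. N9 and N2 are bonded to each other, and C6 and C7 stand opposite each other across the ring. Next to C6 lies a ring nitrogen, next to C7 a ring carbon with its hydrogen. On the chain of `[CH:1]#[C:8]Cc1ncco1`, C1 is the terminal alkyne carbon with its hydrogen, and C8, the inner alkyne carbon, carries a methylene group bonded to the oxazole ring at the carbon between its oxygen and nitrogen. The reaction as drawn is `CC[c:6]1nc[cH:7][n:2][n:9]1.c1coc(C[C:8]#[CH:1])n1>>CC[c:6]1nc[cH:7][cH:1][c:8]1Cc1ncco1.[N:2]#[N:9]`.

C6-C8 and C7-C1 are the two bonds that form, and C6-N9 and N2-C7 are the two that break. N9 and N2 leave as dinitrogen. In the new pyridine ring the ethyl group on C6 and the methylene group on C8 stand on neighbouring atoms, and C7 and C1 each carry a hydrogen. As drawn, from left to right, this step is a Diels-Alder reaction of a triazine or pyridazine with an alkyne in which dinitrogen leaves in the same kinetic step. From the saddle point the path followed at this level leads down to the aromatic ring and dinitrogen and passes the bicyclic adduct's geometry without stopping at a minimum.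

Two questions are open, one on the saddle point and one on the sequence of the four bonds. By bond order is meant the Wiberg bond order in the IAO basis, by charge the IAO charge. Energies are given in electronic energy at B3LYP-D3(BJ)/def2-SVP in the gas phase and a barrier is counted from the complex of the two partners, unless something else is named. Where on the path does the transition state lie? 18% of the stretch of the path in which the bonds change lies before the transition state. And how far have the bond changes come there? Judged by how far the bond changes have come at the transition state, 20% on average (under 40% early, over 60% late), the transition state is early; the per cent of the stretch says where it lies on the way, which is another measure. The calculation puts the climb to that saddle point at a 29.0 kcal/mol barrier in electronic energy above the complex of the two partners at B3LYP-D3(BJ)/def2-SVP in the gas phase. Right beside it stands a 31.0 kcal/mol barrier in electronic energy above the complex of the two partners at ωB97M-V/def2-TZVP//B3LYP-D3(BJ)/def2-SVP in the gas phase.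

Do the four bonds change together, or one after the other? Along the path C6-C8 changes before C6-N9, and along the path C7-C1 changes before N2-C7. For the pair that breaks, along the path N2-C7 and C6-N9 change together. The path runs in two stages through a single transition state, with no minimum between them.

The atoms to look at are C6 and C7, with their bonds C6-C8, C7-C1, C6-N9 and N2-C7. 25% of the way along the stretch of the path in which the bonds change, the electronic energy at B3LYP-D3(BJ)/def2-SVP in the gas phase lies 25.8 kcal/mol above the complex of the two partners; C6-C8 measures 2.19 Å (bond order 0.45), C7-C1 measures 1.93 Å (0.59), C6-N9 measures 1.41 Å (1.14), N2-C7 measures 1.41 Å (1.13). Then the atoms to look at are N9 and N2, which remain bonded to each other. 75% of the way along that stretch, the energy lies at -29.7 kcal/mol; C6-C8 measures 1.47 Å (bond order 1.11), C7-C1 measures 1.45 Å (1.19), C6-N9 measures 1.87 Å (0.45), N2-C7 measures 1.88 Å (0.45). The path goes on beyond the point at 75% of that stretch: the energy there is still 63.6 kcal/mol above the minimum at the product end of the path. The step has a reaction energy that comes to -93.3 kcal/mol in electronic energy between the minima at the two ends of the path at B3LYP-D3(BJ)/def2-SVP in the gas phase.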